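Notes to self on four rival additions of one dipole to one alkene. What the drawing gives: the dipole `CC(=O)/[CH:2]=[N+:4](\C)[CH2-:8]` carries an acetyl group on C2, a methyl group on N4 and a bare methylene end at C8, with a plus on N4 and a minus on C8. The alkene `C/[CH:6]=[CH:3]/[N+](=O)[O-]` carries a nitro group on C3 and a methyl group on C6. The reacting ends are C2 and C8 on one side and C3 and C6 on the other, which leaves two ways to pair them.

Pairing one, drawn for path 2: `CC(=O)/[CH:2]=[N+:4](\C)[CH2-:8].C/[CH:6]=[CH:3]/[N+](=O)[O-]>>CC(=O)[C@@H:2]1[N:4](C)[CH2:8][C@@H:3]([N+](=O)[O-])[C@@H:6]1C`. Here C2-C6 forms and C8-C3 forms, on paths 1 and 2 alike. Pairing two, drawn for path 3: `CC(=O)/[CH:2]=[N+:4](\C)[CH2-:8].C/[CH:6]=[CH:3]/[N+](=O)[O-]>>CC(=O)[C@H:2]1[N:4](C)[CH2:8][C@H:6](C)[C@H:3]1[N+](=O)[O-]`. Here C2-C3 forms and C8-C6 forms, on paths 3 and 4 alike. On all four paths the alkene bond C6-C3 drops to a single bond, and so does the dipole's C2-N4 bond. Every product is a five-membered ring with one nitrogen in it. Pairing one puts acetyl and methyl on adjacent ring atoms, and pairing two puts acetyl and nitro there. Paths 1 and 3 go through an endo transition state, paths 2 and 4 through an exo one, and in all four the acetyl carbonyl is s-cis to the C2-N4 bond.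

The forecaster reasoned that the acetyl group would pull density out of C2 and that C8 would be the nucleophilic end. The forecaster reasoned that the nitro group would make C6 the electrophilic site. The forecaster argued that paths 3 and 4 would therefore have the best match of ends. The forecaster expected that paths 1 and 2 would force the electron-poor carbons C2 and C6 to bond. The forecaster expected that this mismatch and acetyl beside methyl would raise both barriers above those of the other pair. The forecaster judged that endo would lie below exo within each pair because the nitro oxygens should find attractive contacts.

Unless something else is named, barriers are counted from the separated molecules and given in electronic energy, in the gas phase, at ωB97M-V/def2-TZVP//B3LYP-D3(BJ)/def2-SVP. On the four barriers, the blind forecast that the barriers would rise in the order path 3, path 4, path 1 and path 2 does not hold: in rising order of the barrier in electronic energy above the separated molecules at ωB97M-V/def2-TZVP//B3LYP-D3(BJ)/def2-SVP in the gas phase: path 2, -3.7 kcal/mol, and path 4, -3.6 kcal/mol, about the same; path 3, -2.4 kcal/mol, and path 1, -2.0 kcal/mol, about the same.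

Start with path 2 and path 4. The barrier in electronic energy above the separated molecules at ωB97M-V/def2-TZVP//B3LYP-D3(BJ)/def2-SVP in the gas phase of path 2 and that of path 4 lie 0.1 kcal/mol apart, which counts as about the same. Path 2 and path 4 lie too close to name a winner. Now the other two paths, each against path 2. The barrier in electronic energy above the separated molecules at ωB97M-V/def2-TZVP//B3LYP-D3(BJ)/def2-SVP in the gas phase of path 3 lies 1.3 kcal/mol above that of path 2. The barrier in electronic energy above the separated molecules at ωB97M-V/def2-TZVP//B3LYP-D3(BJ)/def2-SVP in the gas phase of path 1 lies 1.7 kcal/mol above that of path 2. The series spans a range of 1.7 kcal/mol between the lowest and the highest value of the barrier in electronic energy above the separated molecules at ωB97M-V/def2-TZVP//B3LYP-D3(BJ)/def2-SVP in the gas phase in the series.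

Now the transition states. Bond orders are Wiberg bond orders in the IAO basis and charges are IAO charges, at B3LYP-D3(BJ)/def2-SVP. The transition state is early in all four paths. For the pairing with C2-C6, the two forming bonds have made 29% of their change in bond order on average at the transition state of path 2, and the two forming bonds have made 28% of their change in bond order on average at the transition state of path 1. For the pairing with C2-C3, the two forming bonds have made 19% of their change in bond order on average at the transition state of path 3, and the two forming bonds have made 18% of their change in bond order on average at the transition state of path 4. Next question, how evenly the two new bonds share that change: in rising order of the synchronicity at the transition state: path 3, 0.58, and path 4, 0.58, about the same; path 2, 0.75; path 1, 0.87.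

Then the charges, one atom at a time. At the methylene end, in rising order of the charge on C8 at the transition state: path 3, -0.23 e, and path 4, -0.22 e, about the same; path 2, -0.19 e, and path 1, -0.18 e, about the same. On the alkene carbons the calculation has C6 with a charge of -0.10 e at the transition state of path 2 beside C3 with a charge of -0.17 e. Next comes C6 with a charge of -0.12 e at the transition state of path 1 beside C3 with a charge of -0.16 e. The third pair is C3 with a charge of -0.15 e at the transition state of path 3 beside C6 with a charge of -0.11 e. The fourth is C3 with a charge of -0.15 e at the transition state of path 4 beside C6 with a charge of -0.10 e.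

Last, the end points of the four paths: in rising order of the reaction energy in electronic energy between the separate, relaxed molecules of the two sides at ωB97M-V/def2-TZVP//B3LYP-D3(BJ)/def2-SVP in the gas phase: path 1, -61.7 kcal/mol; path 4, -60.4 kcal/mol, and path 2, -59.9 kcal/mol, and path 3, -59.6 kcal/mol, about the same.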